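What sits on the reacting atoms in `C[S:5]Cc1ccc(F)cc1.CC(=O)[CH2:8][Br:3]>>CC(=O)[CH2:8][S@+:5](C)Cc1ccc(F)cc1.[Br-:3]`? Sulfur S5 carries a methyl group and a benzyl group whose ring bears a fluorine. Carbon C8 carries Br3 and stands next to a carbonyl carbon, which bears a methyl group of its own. S5-C8 forms and C8-Br3 breaks, so two neutral molecules become a cation with three groups on sulfur and a bromide anion.

The step drawn here, read from left to right, is a bimolecular alkylation of a sulfide by an alkyl halide to a sulfonium salt.

What might these groups do to the climb? The forecaster reasoned that the carbonyl group next to C8 would lower the transition state. It argued that the carbonyl group should also make C8 more electrophilic. Bromide was expected to be a good leaving group. The forecaster expected a barrier reduced by this activation against that of a simple primary alkyl bromide. The forecaster reasoned that the strong new sulfur-carbon bond would be partly offset by the cost of creating charges. It expected a mildly exothermic reaction.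

What has to be settled before any figure means something? The kind of energy, the method and the zero of the count all have to be named. Here energies are given in electronic energy at ωB97M-V/def2-TZVP//B3LYP-D3(BJ)/ma-def2-SVP (with p functions on hydrogen) in a conductor-like polarizable continuum model of acetonitrile, unless something else is named, and a barrier is counted from the separated molecules; the geometries were optimised in that medium too. On that footing the calculation places the saddle point at a barrier of 13.9 kcal/mol in electronic energy above the separated molecules at ωB97M-V/def2-TZVP//B3LYP-D3(BJ)/ma-def2-SVP (with p functions on hydrogen) in a conductor-like polarizable continuum model of acetonitrile. As for the height of that saddle point, the blind forecast of 18.0 kcal/mol for the barrier in electronic energy above the separated molecules at ωB97M-V/def2-TZVP//B3LYP-D3(BJ)/ma-def2-SVP (with p functions on hydrogen) in a conductor-like polarizable continuum model of acetonitrile was 4.1 kcal/mol too high.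

Is that figure the barrier? It is one of several figures for one and the same saddle point, and each answers a different question. So the next thing to ask is what each kind of energy makes of it.

What happens once zero-point energy enters? The calculation arrives at a barrier of 14.4 kcal/mol in electronic energy with zero-point energy above the separated molecules at ωB97M-V/def2-TZVP//B3LYP-D3(BJ)/ma-def2-SVP (with p functions on hydrogen) in a conductor-like polarizable continuum model of acetonitrile. And enthalpy? That kind of energy brings a barrier of 14.5 kcal/mol in enthalpy above the separated molecules at ωB97M-V/def2-TZVP//B3LYP-D3(BJ)/ma-def2-SVP (with p functions on hydrogen) in a conductor-like polarizable continuum model of acetonitrile.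

What about free energy, where a choice of treatment comes in? The harmonic treatment yields a barrier of 26.7 kcal/mol in free energy (harmonic, 1 atm) above the separated molecules at ωB97M-V/def2-TZVP//B3LYP-D3(BJ)/ma-def2-SVP (with p functions on hydrogen) in a conductor-like polarizable continuum model of acetonitrile. The low modes can be handled another way, and that route ends at a barrier of 27.9 kcal/mol in free energy (low modes after Grimme, 1 atm) above the separated molecules at ωB97M-V/def2-TZVP//B3LYP-D3(BJ)/ma-def2-SVP (with p functions on hydrogen) in a conductor-like polarizable continuum model of acetonitrile.

One convention remains open to question. The standard state of a free energy for dissolved molecules is the reference concentration, or reference pressure, at which each molecule is taken to be present. On the molar standard state the harmonic treatment comes to a barrier of 24.8 kcal/mol in free energy (harmonic, 1 M) above the separated molecules at ωB97M-V/def2-TZVP//B3LYP-D3(BJ)/ma-def2-SVP (with p functions on hydrogen) in a conductor-like polarizable continuum model of acetonitrile. The other treatment of the low modes, on that same standard state, comes to a barrier of 26.0 kcal/mol in free energy (low modes after Grimme, 1 M) above the separated molecules at ωB97M-V/def2-TZVP//B3LYP-D3(BJ)/ma-def2-SVP (with p functions on hydrogen) in a conductor-like polarizable continuum model of acetonitrile.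

All of these figures stand on the separated molecules. Is that the only place to start from? The two partners also form a complex, and this minimum at the reactant end of the path is a starting point of its own. Counted from that complex, the calculation has a barrier of 19.0 kcal/mol in electronic energy above the complex of the two partners at ωB97M-V/def2-TZVP//B3LYP-D3(BJ)/ma-def2-SVP (with p functions on hydrogen) in a conductor-like polarizable continuum model of acetonitrile. The matching free-energy figure is a barrier of 19.7 kcal/mol in free energy (low modes after Grimme, 1 M) above the complex of the two partners at ωB97M-V/def2-TZVP//B3LYP-D3(BJ)/ma-def2-SVP (with p functions on hydrogen) in a conductor-like polarizable continuum model of acetonitrile.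

Where does the step lead?

The two sides show a reaction energy in electronic energy between the separate, relaxed molecules of the two sides at ωB97M-V/def2-TZVP//B3LYP-D3(BJ)/ma-def2-SVP (with p functions on hydrogen) in a conductor-like polarizable continuum model of acetonitrile that comes to -8.0 kcal/mol. The blind forecast of -7.0 kcal/mol for the reaction energy in electronic energy between the separate, relaxed molecules of the two sides at ωB97M-V/def2-TZVP//B3LYP-D3(BJ)/ma-def2-SVP (with p functions on hydrogen) in a conductor-like polarizable continuum model of acetonitrile was 1.0 kcal/mol too high, which counts as a hit. The path has a reaction energy in electronic energy between the minima at the two ends of the path at ωB97M-V/def2-TZVP//B3LYP-D3(BJ)/ma-def2-SVP (with p functions on hydrogen) in a conductor-like polarizable continuum model of acetonitrile that comes to -9.8 kcal/mol. Its ends also have a reaction energy in electronic energy between the minima at the two ends of the path at B3LYP-D3(BJ)/ma-def2-SVP (with p functions on hydrogen) in a conductor-like polarizable continuum model of acetonitrile that comes to -9.3 kcal/mol.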